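On seeing `N[OH:6]` and `N[CH:8]=O`, the forecaster thought of a four-membered ring made of O6, H6, H8 and C8, from which dihydrogen would be expelled. The drawn structures fix the bookkeeping. In the reactants H6 is bonded to O6 of the hydroxylamine, and H8 is bonded to C8, the formyl carbon of the formamide. In the products, `[H][H]` and `N[O:6][C:8](N)=O`, the two hydrogens are bonded to each other and O6 is bonded to C8. Between the two sides H6-H8 forms, O6-C8 forms, C8-H8 breaks and O6-H6 breaks.

The forecaster reasoned that a four-centre loss of dihydrogen would be electronically unfavourable, since two strong sigma bonds would have to give in a tight ring with poor orbital overlap. It thought that some matching of polarity should help, with H6 expected to be protic and H8 expected to leave with hydride character. The forecaster argued that the amide nitrogen would at once assist C8 and blunt its electrophilicity, and that the formyl hydrogen should be a poor hydride donor. The forecaster concluded that the barrier should be very high. For the geometry, the forecaster pictured C8-H8 as markedly stretched and expected H6-H8 to be short already, close to the length of dihydrogen itself. The forecaster inferred that a dihydrogen unit largely made and a carbon-hydrogen bond largely undone should mean a late transition state.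

The RGD1 data set reports no path followed from this saddle point at a DFT level; it assigned the saddle point to this reaction with a trained classifier. The saddle point and the energies are the set's: electronic energies at B3LYP-D3/TZVP in the gas phase, each side as the set optimised it, each molecule on its own. Ours, at B3LYP-D3(BJ)/def2-SVP on the set's geometries, are the bond orders (Wiberg, IAO basis) and the IAO charges.

The geometry comes before the energies. For the new bond between the two hydrogens, the optimised saddle point has an H6-H8 distance of 0.98 Å at the transition state. On this distance, the forecast of 0.97 Å for H6-H8 is 0.01 Å shorter than the calculated value and counts as a hit. The formyl bond that breaks is the next to ask about, and here the calculation finds a C8-H8 distance of 1.58 Å. The forecast of 1.55 Å for C8-H8 is 0.03 Å shorter than the calculated value and counts as a hit. The other two sides of the ring of four reacting atoms complete the picture, with an O6-C8 distance of 1.80 Å and an O6-H6 distance of 1.27 Å.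

Lengths alone do not say how much of each bond is present, and the bond orders address that question. The two forming bonds show a bond order of 0.41 for H6-H8 and a bond order of 0.49 for O6-C8; the two breaking bonds show a bond order of 0.32 for C8-H8 and a bond order of 0.37 for O6-H6. Expressed as shares of each bond's change between the reactant and product sides, C8-H8 stands at 65% of its change in bond order, and H6-H8 stands at 41% of its change in bond order. For the pair at oxygen, O6-C8 stands at 48% of its change in bond order, and O6-H6 stands at 58% of its change in bond order. What can be said on relative progress is limited to two statements: C8-H8 is further along than H6-H8 at the transition state, and C8-H8 is further along than O6-C8 at the transition state. Over the whole ring, on average the four forming and breaking bonds stand at 53% of their change in bond order at the transition state. As to where the saddle point stands between the two sides, the blind forecast that the transition state would be late does not hold: the saddle point is central.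

The energies remain. The two sides differ by a reaction energy of 3.8 kcal/mol. For the back reaction, the addition of dihydrogen to the carbamate-type product, the data set has a 66.2 kcal/mol reverse barrier above the separate products. In the forward direction the computed result is a barrier of 70.0 kcal/mol above the separate reactants. On that height, the blind forecast of 82.0 kcal/mol for the barrier lies 12.0 kcal/mol over the calculated value.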